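Exam question: for the step `C[C:9](c1ccccc1)=[N+:5]=[N-:3].FC[C:6]#[CH:8]>>C[C@@:9]1(c2ccccc2)[N:5]=[N:3][C:6](CF)=[CH:8]1`, what does each further level of theory do to the barrier and to the reaction energy, when every further level is a single point on the optimised structures?

Two bonds have to be made, C9-C8 and N3-C6, and no bond is drawn as broken outright. C9-N5, drawn double in the diazo reactant, drops to a single bond. C8-C6, drawn triple in the alkyne, stands as a double bond in the product. C9 carries the methyl group and the phenyl ring, N5 bears the formal plus charge and N3 the formal minus charge. On the other partner, C6 carries the fluoromethyl group and C8 is the terminal carbon with its hydrogen. C9 thus ends bonded to C8 and N3 to C6, so the drawn product has a five-membered ring of C9, N5, N3, C6 and C8, with the formal charges gone. As drawn, from left to right, this step is a 1,3-dipolar cycloaddition of a diazo compound to an alkyne. At the saddle point the reacting atoms form a ring of five atoms. The saddle point and the minima on both sides were optimised at B3LYP-D3(BJ)/def2-SVP, and every other level is a single point on those structures.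

What does going to each other level do to the barrier? What value does the barrier take, level by level? And what of the reaction energy? What follows is electronic energy at B3LYP-D3(BJ)/def2-SVP in the gas phase, with each barrier counted from the separated molecules, wherever nothing else is named.

Take the basis set alone: going from B3LYP-D3(BJ)/def2-SVP to B3LYP-D3(BJ)/6-31G(d)//B3LYP-D3(BJ)/def2-SVP, in electronic energy in the gas phase, lowers the barrier, counted from the separated molecules, by 1.8 kcal/mol. With the basis set again the one thing changed, going from B3LYP-D3(BJ)/def2-SVP to B3LYP-D3(BJ)/def2-TZVP//B3LYP-D3(BJ)/def2-SVP, in electronic energy in the gas phase, raises the barrier, counted from the separated molecules, by 2.2 kcal/mol. The two remaining levels change the functional and the basis set at once. For the one, going from B3LYP-D3(BJ)/def2-SVP to M06-2X/6-31G(d)//B3LYP-D3(BJ)/def2-SVP, in electronic energy in the gas phase, raises the barrier, counted from the separated molecules, by 1.7 kcal/mol. For the other, going from B3LYP-D3(BJ)/def2-SVP to ωB97X-D/def2-TZVP//B3LYP-D3(BJ)/def2-SVP, in electronic energy in the gas phase, raises the barrier, counted from the separated molecules, by 5.3 kcal/mol.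

For this one saddle point, level after level on the same structures (the saddle point and the minima on both sides, from B3LYP-D3(BJ)/def2-SVP), the barrier in electronic energy above the separated molecules in the gas phase reads 8.9 kcal/mol at B3LYP-D3(BJ)/def2-SVP, 7.1 kcal/mol at B3LYP-D3(BJ)/6-31G(d), 11.1 kcal/mol at B3LYP-D3(BJ)/def2-TZVP, 10.6 kcal/mol at M06-2X/6-31G(d) and 14.2 kcal/mol at ωB97X-D/def2-TZVP.

The reaction energy remains, taken in the same order of levels. The calculation starts from a -51.4 kcal/mol reaction energy in electronic energy between the separate, relaxed molecules of the two sides at B3LYP-D3(BJ)/def2-SVP in the gas phase. With the first single point comes a -55.0 kcal/mol reaction energy in electronic energy between the separate, relaxed molecules of the two sides at B3LYP-D3(BJ)/6-31G(d)//B3LYP-D3(BJ)/def2-SVP in the gas phase. The second single point brings a -45.8 kcal/mol reaction energy in electronic energy between the separate, relaxed molecules of the two sides at B3LYP-D3(BJ)/def2-TZVP//B3LYP-D3(BJ)/def2-SVP in the gas phase. The third gives a -57.5 kcal/mol reaction energy in electronic energy between the separate, relaxed molecules of the two sides at M06-2X/6-31G(d)//B3LYP-D3(BJ)/def2-SVP in the gas phase. The fourth closes the series with a -52.9 kcal/mol reaction energy in electronic energy between the separate, relaxed molecules of the two sides at ωB97X-D/def2-TZVP//B3LYP-D3(BJ)/def2-SVP in the gas phase.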